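On seeing `C=[CH:2][C:7](=[O:3])/[CH:4]=[C:1](/N)O` beside `C=[CH:2][C:1](N)(O)[CH:4]=[C:7]=[O:3]`, the forecaster thought of a migration in which only the inner vinyl carbon changes partners. The drawn structures say this much to anyone. C2 is bonded to the carbonyl carbon C7 in the reactant and to C1 in the product, where C1 carries the amino group, the hydroxy group and the vinyl group. C7-C2 breaks. C1-C2 forms. C7 ends as the middle carbon of a ketene, and C1-C4 drops to a single bond.

What would such a shift cost? The forecaster reasoned that the migrating carbon would have to bridge C7 and C1 at once. It reasoned that a bridge of this kind should be costly, since bonding to the migrating atom would be weak at both ends. The forecaster argued that the amino and hydroxy groups on C1 could let the chain tolerate some separation of charge, and that the vinyl carbon's own double bond might steady it in transit. It expected this help to ease the barrier and yet to leave the process demanding, since it thought the product would probably lie above the reactant.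

Where would C2 sit at the top? The forecaster expected it roughly midway between its two partners. It guessed that the forming contact to C1 would be the longer of the two and the breaking contact to C7 the shorter, because it judged the bond to the carbonyl carbon to be the stronger one. Overall the forecaster pictured a central transition state.

A sceptic asks next what has to be known, and takes geometry before energy. Is the located structure a saddle point for this motion at all? The optimised structure has a single imaginary frequency of 627i cm-1, and of the stretching of the two forming and breaking bonds in the imaginary mode, C1-C2 makes up 57%. The shape is also settled by the labelled atoms: C1, C2, C7 and C4 form a ring of four at the transition state, with O3 outside it.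

How long is the new contact? For reference, the finished bond shows a C1-C2 distance of 1.53 Å at the product end of the path. At the saddle point the calculation finds a C1-C2 distance of 2.00 Å at the transition state. The forecast of 2.18 Å for C1-C2 is 0.18 Å longer than the calculated value.

How much has the old bond stretched? It starts with a C7-C2 distance of 1.51 Å at the reactant end of the path. At the top of the path the computed structure shows a C7-C2 distance of 1.90 Å at the transition state. On this second distance, the forecast of 2.08 Å for C7-C2 is 0.18 Å longer than the calculated value.

Distances alone leave open how much bonding is left, and that calls for a definition: by bond order is meant the Wiberg bond order in the IAO basis, by charge the IAO charge, at B3LYP-D3(BJ)/def2-SVP. With that fixed, the migrating carbon keeps a C7-C2 bond order of 0.47 at the transition state and has a C1-C2 bond order of 0.45. Around it, the chain has a C7-C4 bond order of 1.51, a C7-O3 bond order of 1.80 and a C1-C4 bond order of 1.04. Does C2 carry charge while it travels? It bears a charge of -0.16 e on C2 at the reactant end of the path and a charge of -0.26 e on C2 at the transition state.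

How do these bond orders translate into progress? In the calculation, C1-C2 has covered 46% of the way to its product bond order, and C7-C2 has covered 52% of the way to its product bond order. Averaged, the two forming and breaking bonds have made 49% of their change in bond order on average, with a synchronicity of 0.94 at the transition state. As for the course of the path, along the path the bonds change in one stage. Turning to the position of the saddle point: the blind forecast that the transition state would be central holds: this is a central transition state.

Only the energies remain, and they need a convention: unless something else is named, an energy here is an electronic energy at ωB97M-V/def2-TZVP on geometries from B3LYP-D3(BJ)/def2-SVP in the gas phase, and a barrier is counted from the minimum at the reactant end of the path. What separates the two ends? The computed path has a reaction energy of 19.5 kcal/mol in electronic energy between the minima at the two ends of the path at ωB97M-V/def2-TZVP//B3LYP-D3(BJ)/def2-SVP in the gas phase. How high is the climb? The saddle point stands for a barrier in electronic energy above the minimum at the reactant end of the path at ωB97M-V/def2-TZVP//B3LYP-D3(BJ)/def2-SVP in the gas phase that comes to 64.9 kcal/mol. Against that number, the blind forecast of 41.0 kcal/mol for the barrier in electronic energy above the minimum at the reactant end of the path at ωB97M-V/def2-TZVP//B3LYP-D3(BJ)/def2-SVP in the gas phase lies 23.9 kcal/mol under the calculated value.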